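`CC[C:6]#[N+:5][CH2-:3].COC[C:1]#[C:4]C>>CC[C:6]1=[N:5][CH2:3][C:1](COC)=[C:4]1C`

`CC[C:6]#[N+:5][CH2-:3].CC[C:1]#[C:4]C>>CC[C:6]1=[N:5][CH2:3][C:1](CC)=[C:4]1C`

Taken from left to right as drawn, each of the two reactions is a 1,3-dipolar cycloaddition of a nitrile ylide to an alkyne.

The single change between the two structures is the group on C1, a methoxymethyl group in the methoxymethyl member and an ethyl group in the ethyl member. On the left-hand side of each reaction stand two molecules: the same nitrile ylide, with a formal negative charge on its methylene end C3 and a formal positive charge on N5, and an alkyne whose triple bond links C1 and C4. On the right-hand side stands one molecule, and it holds a five-membered ring with one nitrogen atom. That ring has two bonds that the left-hand side lacks: C6-C4 and C3-C1 are new bonds. No bond is gone as drawn. C4-C1, triple on the left, is a double bond on the right, and the carbon-nitrogen triple bond of the ylide stands as a carbon-nitrogen double bond in the ring. The formal charges on C3 and N5 are gone. On the left the changed group sits on the alkyne carbon C1, an atom whose bonds change; on the right it sits on the same atom, now a ring carbon that carries the new bond to C3 and the double bond to C4. In the methoxymethyl member its oxygen stands one carbon away from C1.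

The same structures, those optimised at B3LYP-D3(BJ)/def2-SVP, are used at both levels; which member has the lower, that is the more negative, reaction energy is said only for differences above 1.0 kcal/mol; either member's reaction energy is a difference between the separate, relaxed molecules of the two sides: right-hand side less left-hand side; the four reaction energies are electronic energies, computed for the gas phase. For the reaction energy at B3LYP-D3(BJ)/def2-SVP the calculation returns -92.7 kcal/mol for the methoxymethyl member and -89.9 kcal/mol for the ethyl member, so that the methoxymethyl member lies 2.8 kcal/mol lower. At ωB97M-V/def2-TZVP the methoxymethyl member shows a reaction energy of -95.6 kcal/mol, the ethyl member one of -93.8 kcal/mol; the difference comes to 1.8 kcal/mol, and the lower value belongs to the methoxymethyl member. The difference, the ethyl member's reaction energy less the methoxymethyl member's, is itself a reaction energy: that of a formal exchange, the ethyl member's reaction run forwards and the methoxymethyl member's run backwards. On going from B3LYP-D3(BJ)/def2-SVP to ωB97M-V/def2-TZVP the reaction energy of the methoxymethyl member shifts by -2.9 kcal/mol, the one of the ethyl member by -3.9 kcal/mol; the difference reads +2.8 kcal/mol at B3LYP-D3(BJ)/def2-SVP and +1.8 kcal/mol at ωB97M-V/def2-TZVP and so changes by 1.0 kcal/mol. From 305 reactions of this class 330 pairs were formed and counted: one reaction energy shifts by 2.9 kcal/mol and a pair's difference by 0.4 kcal/mol (median sizes); in eight pairs out of ten the difference changes by 0.7 kcal/mol at most; for the 193 pairs that can be ranked at B3LYP-D3(BJ)/def2-SVP, the ranking at ωB97M-V/def2-TZVP is the same in 174, reversed in none and too close to call in 19; this pair is one of the pairs counted for the class. Given a further pair from this class, carry the difference at B3LYP-D3(BJ)/def2-SVP over unchanged; eight times out of ten the difference at ωB97M-V/def2-TZVP lies within 0.7 kcal/mol of that; of the 193 ranked pairs the ranking survives in 174; for a single reaction energy the median shift is 2.9 kcal/mol: at least twice a difference's 0.4 kcal/mol; the counts compare one setting with the other and give no verdict on either level. This pair's own difference changes by 1.0 kcal/mol between the two settings, outside the rule's 0.7 kcal/mol; the ranking is the same both times: the methoxymethyl member lies lower at B3LYP-D3(BJ)/def2-SVP and at ωB97M-V/def2-TZVP.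

How often such an estimate holds was counted on some computed cases of the class; for further cases it may hold less often.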